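In this case the forecaster had the structures, the list of bonds that change, the level and the medium before it, and it had no number from the calculation: no length, no charge, no energy. The step is drawn as `[C-:6]#[O+:8].N[NH:2][CH:4]=[CH2:7]>>N/[N:2]=[CH:4]\[CH2:7][CH:6]=[O:8]`. Here partner A is `[C-:6]#[O+:8]`, which bears C6 and O8, and partner B is `[CH2:7]=[CH:4][NH:2]N`, which bears H2, N2, C4 and C7.

Read from the drawing, C7-C6 and C6-H2 form and N2-H2 breaks, so the one carbon C6 receives both new bonds. C4-N2 rises to a double bond, C7-C4 drops to a single bond and C6-O8 drops to a double bond. The atoms H2, N2, C4, C7 and C6 make up a ring of five at the transition state, and O8 stands outside it.

From these structures the forecaster pictured a group transfer with carbon monoxide acting through C6 alone. It judged that a five-atom cycle with a hydrogen at one corner would impose a poor geometry and an imperfect electron flow. It reasoned that carbon monoxide would resist taking both new bonds on one carbon, since that carbon should be weakly nucleophilic and a poor acceptor of hydrogen until the carbon-carbon bond had developed. The forecaster expected some help with the barrier from the amino group, which should make the terminal alkene carbon nucleophilic. The forecaster expected the hydrogen to be shared between N2 and C6 at the transition state, roughly midway in flight. The forecaster reasoned that a strongly exothermic reaction should not have a late transition state. The five-atom cycle and the double duty on C6 should then place it roughly central, with C7-C6 still long. The forecaster concluded that the burdens on the cycle and on C6 would outweigh the help from the amino group in the barrier.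

The optimised saddle point has a C6-H2 distance of 1.28 Å at the transition state, and the forecast of 1.40 Å for C6-H2 came out 0.12 Å too long. The new carbon-carbon contact appears as a C7-C6 distance of 2.43 Å. The forecast of 2.10 Å for C7-C6 came out 0.33 Å too short. On the nitrogen side the calculation has an N2-H2 distance of 1.02 Å at the reactant end of the path and an N2-H2 distance of 1.49 Å at the transition state.

How far have the bonds come? The bond orders are of Wiberg's kind, in the IAO basis and the charges are IAO charges, at B3LYP-D3(BJ)/def2-SVP. In these terms the saddle point has C6-H2 with a bond order of 0.59 at the transition state, C7-C6 with a bond order of 0.29 and N2-H2 with a bond order of 0.28. Among the bonds that change in order, the structure has C6-O8 with a bond order of 2.21, C4-N2 with a bond order of 1.32 and C7-C4 with a bond order of 1.53. C6-H2 stands at 66% of its change in bond order, N2-H2 stands at 69% of its change in bond order, and C7-C6 stands at 29% of its change in bond order. The three forming and breaking bonds have made 55% of their change in bond order on average. The blind forecast that the transition state would be central holds: this is a central transition state. The path runs in one stage, and along the path C6-H2 changes before C7-C6. Along the path N2-H2 changes before C7-C6.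

On the flow of charge, partner A has taken up 0.05 e of charge at the transition state, and partner B has given up 0.05 e of charge at the transition state. For the migrating atom the calculation has 0.23 e on H2 at the reactant end of the path and 0.15 e on H2 at the transition state. Among the frontier orbitals, the gap from the HOMO of partner B to the LUMO of partner A at B3LYP-D3(BJ)/def2-SVP, 4.5 eV, is smaller than the gap from the HOMO of partner A to the LUMO of partner B at B3LYP-D3(BJ)/def2-SVP, 11.4 eV.

The energetic account comes next. Unless something else is named, an energy here is an electronic energy at ωB97M-V/def2-TZVP on geometries from B3LYP-D3(BJ)/def2-SVP in the gas phase, and a barrier is counted from the complex of the two partners. In the distortion analysis, the 0.7 kcal/mol of electronic energy to distort partner A, the 72.2 kcal/mol of electronic energy to distort partner B and the electronic interaction energy of -33.7 kcal/mol between them add up to the barrier of 39.2 kcal/mol in electronic energy above the separated molecules at B3LYP-D3(BJ)/def2-SVP in the gas phase. For the step as drawn, the calculation gives a 49.0 kcal/mol barrier in electronic energy above the complex of the two partners at ωB97M-V/def2-TZVP//B3LYP-D3(BJ)/def2-SVP in the gas phase. The blind forecast of 36.0 kcal/mol for the barrier in electronic energy above the complex of the two partners at ωB97M-V/def2-TZVP//B3LYP-D3(BJ)/def2-SVP in the gas phase came out 13.0 kcal/mol too low.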